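As drawn, the two reactants share one skeleton. The methyl member is `C[O:8][C:5](=[O:4])/[CH:9]=[CH:7]/N` and the hydrogen member is `N/[CH:7]=[CH:9]/[C:5](=[O:4])[OH:8]`. In each, O8 is bonded to the carbonyl carbon C5, which also carries O4; C5 is joined to C9, C9 to C7, and C7 bears the amino group. The written step is `C[O:8][C:5](=[O:4])/[CH:9]=[CH:7]/N>>C[O:8][C@H:7](N)[CH:9]=[C:5]=[O:4]` for the methyl member. C7-O8 forms and C5-O8 breaks, and the reacting atoms C5, C9, C7 and O8 make up a ring of four atoms at the transition state. The single change sits on O8 itself, the atom that gives up one bond and takes on another: a methyl group in one case, a hydrogen in the other.

The forecaster pictured a transition state with separated charge, in which O8 would carry partial positive character as it bridges. The forecaster reasoned that a methyl group releases electrons toward oxygen, so that O8 should attack C7 more readily and should bear that charge more easily. It also thought that the bond from O8 to the carbonyl carbon would be somewhat weaker in the ester. The hydroxyl hydrogen was expected to gain nothing from the amino nitrogen at the transition state. The methyl member was therefore expected to cross more easily, by a moderate margin.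

For the numbers that follow, energies are given in electronic energy at ωB97M-V/def2-TZVP//B3LYP-D3(BJ)/def2-SVP in the gas phase, unless something else is named, and a barrier is counted from the minimum at the reactant end of the path. On the order of the two barriers: the blind forecast that the methyl member would have the lower barrier holds: the barrier in electronic energy above the minimum at the reactant end of the path at ωB97M-V/def2-TZVP//B3LYP-D3(BJ)/def2-SVP in the gas phase for the methyl member, 50.3 kcal/mol, is lower than that for the hydrogen member, 54.6 kcal/mol. The calculation finds that the barrier in electronic energy above the minimum at the reactant end of the path at ωB97M-V/def2-TZVP//B3LYP-D3(BJ)/def2-SVP in the gas phase of the methyl member lies 4.3 kcal/mol below that of the hydrogen member. On the size of the gap: the blind forecast of 2.0 kcal/mol for the gap by which the methyl member would lie below the other, both barriers taken in electronic energy above the minimum at the reactant end of the path at ωB97M-V/def2-TZVP//B3LYP-D3(BJ)/def2-SVP in the gas phase, came out 2.3 kcal/mol too small.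

The transition states can now be set side by side, and charges are IAO charges and bond orders are Wiberg bond orders in the IAO basis, at B3LYP-D3(BJ)/def2-SVP. The bond to ask about next is the one that O8 gives up. The calculation finds that C5-O8 at the transition state of the methyl member, 1.67 Å, is shorter than that bond at the transition state of the hydrogen member, 1.71 Å. On the migrating oxygen itself, the charge on O8 at the transition state of the methyl member, -0.38 e, is more positive than that at the transition state of the hydrogen member, -0.53 e. For the remaining reacting atoms, the two members are about the same in the C7-O8 distance, the charge on C7 and the charge on C5, all at the transition state. Within the methyl member, C5-O8 at the transition state of the methyl member, 1.67 Å, is shorter than C7-O8, 1.88 Å; within the hydrogen member, C7-O8 at the transition state of the hydrogen member, 1.88 Å, is longer than C5-O8, 1.71 Å. As to the place along the path, the transition state is central in both members. For the end of the step, the calculation finds that the reaction energy in electronic energy between the minima at the two ends of the path at ωB97M-V/def2-TZVP//B3LYP-D3(BJ)/def2-SVP in the gas phase for the hydrogen member, 28.9 kcal/mol, and that for the methyl member, 29.1 kcal/mol, are about the same. At the level of the geometries themselves the calculation gives a barrier for the methyl member of 50.1 kcal/mol in electronic energy above the minimum at the reactant end of the path at B3LYP-D3(BJ)/def2-SVP in the gas phase. The counterpart is a barrier for the hydrogen member of 55.1 kcal/mol in electronic energy above the minimum at the reactant end of the path at B3LYP-D3(BJ)/def2-SVP in the gas phase.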